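Study notes on this step: `C[CH:4]=[N+:5]=[N-:9].CCN=[C:3]=[S:1]>>CC/N=[C:3]1/[N:9]=[N:5][C@@H:4](C)[S:1]1`.

C4 carries a methyl group and one hydrogen, and it is the carbon end of the diazo group: C4 is joined to N5, and N5 is joined to the terminal N9. C3 is the central carbon of the isothiocyanate group, double-bonded to S1 on one side and to the nitrogen with the ethyl group on the other. Partner A is `C[CH:4]=[N+:5]=[N-:9]`, which bears C4, N5 and N9, and partner B is `CCN=[C:3]=[S:1]`, which bears S1 and C3. As drawn, from left to right, this step is a 1,3-dipolar cycloaddition of a diazo compound to an isothiocyanate. This way round at the carbon-sulfur double bond is one of several ways in which these two partners could add: at either double bond of the isothiocyanate group, and either way round at each; calculation alone does not settle which way such partners take in an experiment.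

Two bonds have to form, C4-S1 and N9-C3. C4-N5 drops to a single bond, and S1-C3 drops to a single bond. The double bond from C3 to the nitrogen with the ethyl group stays as drawn. The product is a five-membered ring.

Open points: how long are the two new bonds at the transition state, and where between reactant and product does that structure lie? What do the partners pay to reach it, how high is the barrier, and where does the step end?

Geometry comes first. The optimised structure has 2.51 Å for C4-S1 and 2.05 Å for N9-C3 at the transition state. The path finishes with C4-S1 at 1.83 Å at the product end of the path and N9-C3 at 1.46 Å.

Next, bond orders. By bond order is meant the Wiberg bond order in the IAO basis, by charge the IAO charge, at B3LYP-D3(BJ)/def2-SVP. How far has each new bond come? C4-S1 has made 34% of its change in bond order at the transition state, and N9-C3 has made 38% of its change in bond order. N9-C3 and C4-S1 are about equally far along at the transition state, with a synchronicity of 0.94 at the transition state. On average the two forming bonds stand at 36% of their change in bond order at the transition state, and the saddle point is early. The path runs in one stage. The bonds already present in the partners come in with C4-N5 with a bond order of 1.36 at the transition state, S1-C3 with a bond order of 1.50 and N5-N9 with a bond order of 2.19.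

The atoms of partner A that form the new bonds are C4 and N9. What charge do they carry along the path? The calculation has -0.23 e on C4 at the reactant end of the path and -0.20 e on N9. The saddle point has -0.07 e on C4 at the transition state and -0.08 e on N9.

Now the energies. Unless something else is named, barriers are counted from the separated molecules and given in electronic energy, in the gas phase, at ωB97M-V/def2-TZVP//B3LYP-D3(BJ)/def2-SVP. Which frontier orbital pair of the two partners lies closer in energy? The gap from the HOMO of partner B to the LUMO of partner A at B3LYP-D3(BJ)/def2-SVP, 5.3 eV, is smaller than the gap from the HOMO of partner A to the LUMO of partner B at B3LYP-D3(BJ)/def2-SVP, 5.7 eV. What does it cost to bend each partner into shape? In the calculation, the electronic distortion energy of partner A at B3LYP-D3(BJ)/def2-SVP in the gas phase, 18.0 kcal/mol, and that of partner B, 18.7 kcal/mol, are about the same. Bringing the bent partners into contact brings an electronic interaction energy of -16.8 kcal/mol between the two distorted partners at the transition state at B3LYP-D3(BJ)/def2-SVP in the gas phase.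

How high is the barrier? The computed climb comes out as a 21.7 kcal/mol barrier above the separated molecules, in electronic energy at ωB97M-V/def2-TZVP//B3LYP-D3(BJ)/def2-SVP in the gas phase. Where does the step end? The calculation closes the step with a reaction energy that comes to -23.7 kcal/mol between the separate, relaxed molecules of the two sides, in electronic energy at ωB97M-V/def2-TZVP//B3LYP-D3(BJ)/def2-SVP in the gas phase.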